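You have the drawing in front of you, so let us work through it and start with the groups on the reacting atoms. One partner is `Fc1ccc([C:9]#[N+:1][CH2-:7])cc1`. Here C9 carries a benzene ring with a fluorine on the opposite ring position, and a triple bond joins C9 to N1, which bears the formal plus charge. N1 also holds C7, a methylene end with the formal minus charge. The other partner is `C1CC1[N:8]=[CH2:4]`. Its N8 carries a cyclopropyl ring and a double bond to C4, which is a methylene end too.

What comes out? The product is `Fc1ccc([C:9]2=[N:1][CH2:7][N:8](C3CC3)[CH2:4]2)cc1`, and it holds a five-membered ring. Which atoms does each partner give to that ring? One gives C9, N1 and C7, three in a row; the other gives C4 and N8. Two bonds form, C9-C4 and C7-N8, and C4-N8 drops to a single bond. The triple bond at N1 is drawn as a double bond in the product, and the formal charges on N1 and C7 are gone. The fluorine and the cyclopropyl ring take part in none of the drawn bond changes.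

The step drawn here, read from left to right, is a 1,3-dipolar cycloaddition of a nitrile ylide to an imine.

Heights and timing are what the drawing leaves open, so we walk along the path. Two conventions come along with us. Here the level is B3LYP-D3(BJ)/def2-SVP in the gas phase, energies are told in electronic energy and a barrier is measured from the complex of the two partners, save where something else is named. Also, by bond order is meant the Wiberg bond order in the IAO basis.

Keep your eye on C9 and C4, then on C7 and N8. In the calculation, at 3% of the stretch of the path in which the bonds change, the electronic energy at B3LYP-D3(BJ)/def2-SVP in the gas phase is 4.3 kcal/mol above the complex of the two partners, with C9-C4 at 2.73 Å (bond order 0.07), C7-N8 at 2.97 Å (0.04).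

Where does the transition state lie? 46% of the stretch of the path in which the bonds change lies before the transition state.

How far have the two forming bonds come there? The two forming bonds have made 26% of their change in bond order at the transition state, on average: by that measure (under 40% early, over 60% late) it is early; where it lies on the way, in per cent of the stretch, is another measure.

How high is the transition state? The computed climb is a barrier of 8.6 kcal/mol in electronic energy above the complex of the two partners at B3LYP-D3(BJ)/def2-SVP in the gas phase, beside a barrier of 9.6 kcal/mol in electronic energy above the complex of the two partners at ωB97M-V/def2-TZVP//B3LYP-D3(BJ)/def2-SVP in the gas phase.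

Do the two new bonds change together or one after the other? Along the path C9-C4 and C7-N8 change together. The path runs in one stage.

Now return to C9 with C4 and C7 with N8. In the computed path, at 98% of the stretch of the path in which the bonds change, the electronic energy at B3LYP-D3(BJ)/def2-SVP in the gas phase is 40.3 kcal/mol below the complex of the two partners, with C9-C4 at 1.68 Å (bond order 0.92), C7-N8 at 1.57 Å (0.93). At 98% of that stretch the path is not yet at its end: the energy there lies 16.2 kcal/mol above the minimum at the product end of the path. The calculation gives a -56.5 kcal/mol reaction energy in electronic energy between the minima at the two ends of the path at B3LYP-D3(BJ)/def2-SVP in the gas phase. B3LYP-D3(BJ)/def2-SVP puts this step's reaction energy too high: on the same geometries ωB97M-V/def2-TZVP gives -63.5 kcal/mol.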